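On the carbonyl side of `[CH:9]#[N+:1][NH-:8].C[C:3](c1c(F)c(F)c(F)c(F)c1F)=[O:7]>>C[C@@:3]1(c2c(F)c(F)c(F)c(F)c2F)[NH:8][N:1]=[CH:9][O:7]1`, C3 carries a methyl group and a pentafluorophenyl ring, and O7 is double-bonded to C3. Six ring carbons make up that aryl group: five bear fluorine, and the sixth is joined to C3.

On the other partner the three heavy atoms stand in a row. C9 is the terminal carbon, bears one hydrogen and is triple-bonded to N1. N1 carries the formal positive charge and is singly bonded to N8, and N8 bears one hydrogen and the formal negative charge.

The step drawn here, read from left to right, is a 1,3-dipolar cycloaddition of a nitrile imine to a carbonyl group.

The drawing fixes which atoms meet. The two ends of the row, C9 and N8, take up new partners, and N1 in the middle takes up none. The two atoms of the carbonyl group, C3 and O7, each take one of those ends. C9-O7 forms, N8-C3 forms, and the two new bonds close a ring of five atoms: C3, N8, N1, C9 and O7. O7-C3 drops to a single bond. C9-N1, triple on the left of the arrow, stands as a double bond on the right. The formal charges are gone from the drawn ring, N8 keeps its hydrogen, and C3 ends up with four different neighbours: the methyl group, the aryl group, N8 and O7.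

Two conventions come in here, ahead of the path. The level is B3LYP-D3(BJ)/def2-SVP in the gas phase, the energies are given in electronic energy and a barrier is counted from the complex of the two partners, unless something else is named. By bond order is meant the Wiberg bond order in the IAO basis.

Look at the two new contacts, C9-O7 and N8-C3: at 26% of the stretch of the path in which the bonds change, the electronic energy at B3LYP-D3(BJ)/def2-SVP in the gas phase is 11.0 kcal/mol above the complex of the two partners, with C9-O7 at 2.20 Å (bond order 0.14), N8-C3 at 2.33 Å (0.17).

Now the saddle point of the path. Where does the transition state lie? 41% of the stretch of the path in which the bonds change lies before the transition state.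

How high does the path climb at that place? The calculation gives a barrier that comes to 13.1 kcal/mol above the complex of the two partners, in electronic energy at B3LYP-D3(BJ)/def2-SVP in the gas phase. Beside it stands a barrier that comes to 13.8 kcal/mol above the complex of the two partners, in electronic energy at ωB97M-V/def2-TZVP//B3LYP-D3(BJ)/def2-SVP in the gas phase. The path runs in one stage.

How far have the forming bonds C9-O7 and N8-C3 come at that place? At the transition state the two forming bonds stand, on average, at 29% of their change in bond order; under 40% counts as early and over 60% as late, so it is early; the per cent of the stretch measures something else, the place on the way.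

Stay with C9-O7 and N8-C3: at 51% of the stretch of the path in which the bonds change, the electronic energy at B3LYP-D3(BJ)/def2-SVP in the gas phase is 11.7 kcal/mol above the complex of the two partners, with C9-O7 at 1.91 Å (bond order 0.43), N8-C3 at 2.10 Å (0.41).

At 51% of that stretch the path is not yet at its end: the energy there lies 49.9 kcal/mol above the minimum at the product end of the path. The step as drawn has a reaction energy that comes to -38.2 kcal/mol between the minima at the two ends of the path, in electronic energy at B3LYP-D3(BJ)/def2-SVP in the gas phase.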